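`N#C[C:6]1=[C:3](Cl)[C@H:8]2O[C@@H:9]1[CH:2]=[CH:1]2`

Notes to self, reacting carbons first: C6 carries the cyano group, C3 carries a chlorine, and their neighbours across the bonds that go, C9 and C8, each carry one hydrogen and share a bridging oxygen: `N#C[C:6]1=[C:3](Cl)[C@H:8]2O[C@@H:9]1[CH:2]=[CH:1]2>>N#C[C:6]#[C:3]Cl.o1[cH:8][cH:1][cH:2][cH:9]1`. As drawn, from left to right, this step is a retro-Diels-Alder loss of an alkyne from a 7-oxanorbornadiene to a furan.

On the left stands a single bicyclic molecule. C6 and C3 are joined by a double bond, and C1 and C2 by a second one; those two carbons carry hydrogen alone. The oxygen is a one-atom bridge from C8 to C9. Around the carbon skeleton, C3 is bonded to C8, C6 to C9, C1 to C8 and C2 to C9.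

On the right stand two separate molecules. One is an open chain with chlorine at one end of a carbon-carbon triple bond and the cyano group at the other. The other is furan, a five-membered ring of four carbons and one oxygen.

Two bonds break: C8-C3 and C9-C6. Nothing on the right joins a pair of atoms that was unconnected on the left. C6-C3 rises to a triple bond. C8-C1 rises to a double bond, and C2-C9 does as well. C1-C2 drops to a single bond.

One set of geometries, optimised at B3LYP-D3(BJ)/def2-SVP, serves both levels; by reaction energy is meant the difference between the separate, relaxed molecules of the two sides; all energies are electronic energies in the gas phase. The reaction energy of this step is 18.1 kcal/mol at B3LYP-D3(BJ)/def2-SVP, 15.1 kcal/mol at B3LYP-D3(BJ)/def2-TZVP, a shift of -3.0 kcal/mol. In this class, with 242 steps counted, the shift has a median of -4.5 kcal/mol, eight of ten from -6.1 kcal/mol to -3.8 kcal/mol; among those counted, this step lies over that span. With a further step of this class in hand, the reaction energy at B3LYP-D3(BJ)/def2-TZVP is estimated as the one at B3LYP-D3(BJ)/def2-SVP less 4.5 kcal/mol; 1.6 kcal/mol is the margin (how far that span reaches from its median); what the margin covers is the shift's spread among the counted steps, not the error of either level. Applied to this step, the rule turns 18.1 kcal/mol into 13.6 kcal/mol (less 4.5 kcal/mol), where B3LYP-D3(BJ)/def2-TZVP gives 15.1 kcal/mol, 1.5 kcal/mol away, inside the margin; since the margin is the span's longer side, a step beyond the end nearer the median can still lie inside it. B3LYP-D3(BJ)/def2-TZVP puts this step's reaction energy too low: on the same geometries ωB97M-V/def2-TZVP gives +23.2 kcal/mol.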